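Question: for the rearrangement `c1ccc(O[C@@H:6]([O:5][CH:1]=[CH2:9])[CH:2]=[CH2:8])cc1>>c1ccc(O/[CH:6]=[CH:2]\[CH2:8][CH2:9][CH:1]=[O:5])cc1`, how high is the barrier of the boat path, how long are the two changing bonds at the saddle point, and where on the way from reactant to product does that saddle point lie?

The forecaster thought at once of a shift in which two three-atom fragments trade their link within a ring of six reacting atoms. As drawn, the vinyl ether fragment O5, C1, C9 and the allyl fragment C6, C2, C8 are joined through O5-C6, which breaks, while C9-C8 forms at the far ends. The product `[O:5]=[CH:1][CH2:9][CH2:8]/[CH:2]=[CH:6]\Oc1ccccc1` carries an aldehyde at C1 and a new enol ether at C6. C6 bears the phenoxy group beside O5 in the reactant `C=CO[C@@H](C=C)Oc1ccccc1`.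

The forecaster reasoned that C6 would take on partial positive character as its bond to O5 stretches. It reasoned that the lone pairs of the phenoxy oxygen would steady that charge, so that the bond breaking should be comparatively easy. From this the forecaster inferred that both changing bonds would be rather long at the saddle point. The forecaster argued that the phenoxy group should bring the barrier down, and that the boat arrangement would push it up again by repulsion across the ring. In overall progress the saddle point was expected to be balanced between the two sides.

Now to the geometry of the optimised saddle point, a boat with a single imaginary frequency of 349i cm-1. The new carbon-carbon contact shows a C9-C8 distance of 2.51 Å at the transition state, against a C9-C8 distance of 1.55 Å at the product end of the path. The blind forecast of 2.30 Å for C9-C8 at the transition state came out 0.21 Å too short. The carbon-oxygen bond starts from an O5-C6 distance of 1.42 Å at the reactant end of the path and reaches an O5-C6 distance of 2.05 Å at the transition state. On this second length, the forecast of 2.02 Å for O5-C6 came out 0.03 Å too short, which counts as a hit.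

How far has each bond come? A word on definitions: the bond orders are of Wiberg's kind, in the IAO basis and the charges are IAO charges, at B3LYP-D3(BJ)/def2-SVP. The optimised structure has a bond order of 0.26 for C9-C8 at the transition state and a bond order of 0.30 for O5-C6. In terms of progress, C9-C8 has made 26% of its change in bond order, and O5-C6 has made 67% of its change in bond order. As for the sequence, along the path O5-C6 changes before C9-C8, and the path runs in one stage. The four bonds that only change their order stand in between single and double: the computed values are a bond order of 1.41 for C1-O5 at the transition state, a bond order of 1.32 for C6-C2 and a bond order of 1.53 for C9-C1, along with a bond order of 1.58 for C2-C8. The measure of evenness is a synchronicity of 0.56 at the transition state. On average the two forming and breaking bonds stand at 47% of their change in bond order at the transition state. Regarding the position of the saddle point, the blind forecast that the transition state would be central holds: this is a central transition state.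

Last comes the energy, and its convention must be fixed: unless something else is named, an energy here is a free energy (low modes after Grimme, 1 atm) at ωB97M-V/def2-TZVP on geometries from B3LYP-D3(BJ)/def2-SVP in the gas phase, and a barrier is counted from the reactant at its lowest located minimum. The calculation finds a reaction energy of -14.9 kcal/mol in free energy (low modes after Grimme, 1 atm) between the separate, relaxed molecules of the two sides at ωB97M-V/def2-TZVP//B3LYP-D3(BJ)/def2-SVP in the gas phase. A continuum of solvent was tried as well: going from the gas phase to the SMD (solvation model based on density) continuum model of acetonitrile at B3LYP-D3(BJ)/def2-SVP, in electronic energy, moves the barrier, counted from the reactant at its lowest located minimum, by 0.9 kcal/mol, which counts as about the same. The climb to the boat saddle point comes out as a barrier of 32.2 kcal/mol in free energy (low modes after Grimme, 1 atm) above the reactant at its lowest located minimum at ωB97M-V/def2-TZVP//B3LYP-D3(BJ)/def2-SVP in the gas phase. The blind forecast of 28.0 kcal/mol for the barrier in free energy (low modes after Grimme, 1 atm) above the reactant at its lowest located minimum at ωB97M-V/def2-TZVP//B3LYP-D3(BJ)/def2-SVP in the gas phase came out 4.2 kcal/mol too low.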